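The structures as drawn are `O(C(C)=O)[C@H]1[C@@H](O[C@H](COC(=O)C)[C@H]1OC(=O)C)n1c(c(c([c:3]c1)OC[CH:5]=[CH2:1])-c1ccc(OC)c(OC)c1)=O>>c1(c(-c2cc(c(cc2)OC)OC)c2[c:3]([C@H:5](CO2)[CH2:1])cn1[C@H]1[C@@H]([C@H](OC(=O)C)[C@@H](COC(=O)C)O1)OC(=O)C)=O`. C3 is a ring carbon of the pyridone that carries an unpaired electron. One of its ring neighbours is bonded to hydrogen and joined to the ring nitrogen, which bears the sugar with its three acetate groups. The other neighbour carries the ether oxygen of the allyl group, and a methylene links that oxygen to C5, which is doubly bonded to the terminal carbon C1. The dimethoxyphenyl group stands one ring atom further from C3, beside the ring carbonyl. The C5-C3 bond forms and C1-C5 falls to a single bond, so the unpaired electron stands on C1 in the product. What happens here is an attack of an aryl radical on an allyl group that closes a five-membered ring.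

From the structures one would expect a very reactive, poorly stabilized radical at C3. The forecaster reasoned that trading the alkene pi bond for a strong new carbon-carbon bond would release much energy. It expected the short tether to hold the alkene close to C3, and it thought that twisting the chain into place would add a small cost. The forecaster expected an early transition state, with the forming bond long and the barrier low.

How long are the two bonds at the saddle point? The computed structure has C5-C3 of length 2.35 Å in the transition state and a C1-C5 distance of 1.34 Å at the transition state. The forecast of 2.35 Å for C5-C3 was right to the printed digit. The double bond of the reactant appears with C1-C5 measuring 1.32 Å at the start of the path. The product has C1-C5 of length 1.49 Å at the end of the path and a C5-C3 distance of 1.52 Å at the path's product end.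

For the energies, values are gas-phase electronic energy, measured from the path's first minimum. The coordinates and energies were obtained with OrbMol v2, which is a neural network potential. The computation returns a barrier of 3.3 kcal/mol. The blind forecast of 6.0 kcal/mol for the barrier turned out 2.7 kcal/mol too high. The step as a whole comes with a -36.9 kcal/mol reaction energy from start to end of the path. The path started from one starting conformer. The potential aims to copy ωB97M-V in def2-TZVPD.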